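Which bonds form and which break in each reaction? I start with the first reaction as drawn: `[H]/N=C(\[N:4]=[CH2:7])[NH:1]O>>[H]/N=C([NH:4][CH2-:7])/[N:1]=[O+]\[H]`. N4-H1 forms. N1-H1 breaks. I count two bonds that form or break here, and they share one atom, H1. One hydrogen changes partner. Two further changes stand in the drawing: C7-N4 drops to a single bond, and the bond from N1 to its oxygen rises to a double bond.

Now the second reaction as drawn: `N[C:9](=[CH2:6])/[C:3](O)=[CH:10]\O>>N[C:9]1=[C:3](O)[C@@H:10](O)[CH2:6]1`. C10-C6 forms. It is the one new bond. No bond breaks outright. Three others change order. C3-C10 drops to a single bond. C3-C9 rises to a double bond. C9-C6 drops to a single bond. So two double bonds on the left become one double bond on the right, in a new place.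

Next, what each molecule is. I go back to the left side of the first reaction. One central carbon has three nitrogens around it. One of them is an imine nitrogen with its own hydrogen, double-bonded to the central carbon. That group stays put from left to right. Another nitrogen is N4. It joins the central carbon by a single bond and carries a double bond to C7, a methylene carbon. The third nitrogen is N1. It carries a hydroxyl group and H1. N1 and N4 are both bonded to the central carbon, so H1 moves between two atoms that are two bonds apart.

On the right side the same six heavy atoms stand in the same order. The central carbon keeps all three nitrogens. The former H1 now sits on N4. C7 still has its two hydrogens, and it shows a formal minus charge. N1 has lost H1. A double bond joins that nitrogen to its oxygen, and the oxygen keeps its hydrogen and shows a formal plus charge. The plus and the minus cancel, so the product is neutral overall, like the reactant. What is there at the end that was absent at the start? Two formal charges and a new place for one hydrogen. I see no ring on either side of this drawing.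

The second reactant is an open chain of four carbons. I read it from C6. C6 is a methylene end, double-bonded to C9. C9 bears an amino group and is joined by a single bond to C3. C3 bears a hydroxyl group and is double-bonded to C10. C10 is the other end of the chain, with one hydrogen and a hydroxyl group. So the chain has a double bond at each end and a single bond in the middle. The two ends start three bonds apart along the chain.

On the right side those two ends are bonded to each other. That closes a ring of four carbons: C9, C3, C10 and C6. The one remaining double bond sits in the ring, between C3 and C9. The amino group stays on C9, and the hydroxyl groups stay on C3 and C10. C6 keeps its two hydrogens and C10 its one. C10 is now a stereocentre. No formal charge appears on either side. What is new at the end is the ring.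

Now the two side by side. Each drawing goes from one molecule to one molecule, and each product has exactly the atoms of its reactant. The first reaction has six heavy atoms, three of them nitrogen. The second has seven, four of them carbon. The first reaction has four named atoms: two nitrogens, one carbon and one hydrogen. The second has four named atoms too, all of them carbon. The first stays an open molecule and ends with formal charges. The second closes a ring and has none.

I count the bonds to hydrogen off the drawings. Five stand in the first reactant. They are one on the imine nitrogen, two on the methylene carbon, H1 on its nitrogen and one on the oxygen. Seven stand in the second reactant: two on the amino group, two on the methylene end, one on the other chain end and one on each hydroxyl group. In the first reaction one of the five breaks. In the second reaction all seven stay in place.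

Side by side, in the first reaction a hydrogen is among the atoms whose bonds form or break, in the second reaction none is; both start from one molecule and end as one; the two are paired because their electronic barriers lie within 5.0 kcal/mol, their heavy atoms within three, they share no molecule and are not of one class. Each drawing now has its atoms named, and the calculation takes over from here.

The level is ωB97M-V/def2-TZVP on geometries from B3LYP-D3(BJ)/def2-SVP in the gas phase throughout; each barrier is counted from the minimum at the reactant end of the path. A frequency calculation at B3LYP-D3(BJ)/def2-SVP gives the zero-point and thermal terms; the temperature is 298.15 K.

The first reaction's barrier in kcal/mol: electronic energy 48.8; with zero-point energy 45.2; enthalpy 45.1; free energy (harmonic, 1 atm) 45.6; free energy (low modes after Grimme, 1 M) 45.3.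

The second reaction's barrier in kcal/mol: electronic energy 46.5; with zero-point energy 45.4; enthalpy 45.1; free energy (harmonic, 1 atm) 45.6; free energy (low modes after Grimme, 1 M) 45.6.

From 1 atm to 1 M neither free-energy barrier moves: in each reaction one species becomes one saddle point. Apart from the standard state, the last step moves the first reaction's barrier by about -0.3 and the second's by about -0.1 kcal/mol: the low modes' treatment after Grimme.

In electronic energy the first reaction's barrier is the higher by 2.3 kcal/mol; in free energy (low modes after Grimme, 1 M) the two lie within 1.0 kcal/mol of each other: the gap has closed to within that mark. Zero-point energy changes the first reaction's barrier less the second's by -2.5, the step to enthalpy by +0.2, the step to free energy by 0.0 and the last step by -0.3 kcal/mol: -2.6 kcal/mol in all, from +2.3 kcal/mol in electronic energy to -0.3 kcal/mol in free energy (low modes after Grimme, 1 M); a plus raises the first reaction's barrier against the second's. The largest of the four parts is that of zero-point energy; that step leads in 74 of every 100 pairs of this kind (a hydrogen at the changing bonds in one reaction alone; both from one molecule to one) drawn as this one is, computed alike, in which one step leads at all. With zero-point energy the first reaction's barrier changes by -3.6 and the second reaction's by -1.1 kcal/mol: the lower step, by 2.5 kcal/mol, is the first reaction's.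

N1-H1 is the bond that ties the moving hydrogen to the hydroxyl-bearing nitrogen, on one arm of the central carbon of the reactant. Above 2,500 cm-1 the first reaction has five modes in the reactant and four at the saddle point, the second seven and seven; in both the first count equals the number of bonds to hydrogen atoms; the first reaction has one such mode fewer at its saddle point and one bond to hydrogen that breaks, N1-H1; the second reaction has none fewer and none that breaks.

Both drawings carry hydrogens on nitrogen, oxygen and carbon, and their stretches stand apart from everything else: the modes above 2,500 cm-1 move the first reaction's barrier by -4.9 and the second's by -0.2 kcal/mol: the first reaction's part is the lower by 4.7 kcal/mol; all other modes together move the first's by +1.3 and the second's by -0.9 kcal/mol.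

My pair moves a hydrogen between two nitrogens in the first reaction and rebonds carbons alone in the second: in this pair, as in 79 of 100 of its kind, the lower zero-point step is that of the reaction with a hydrogen among the atoms whose bonds form or break; here every pair of the kind is counted, whichever step leads, and only the two zero-point steps are compared. Stretches of bonds to hydrogen make up the modes above 2,500 cm-1; the first reaction's saddle point has one such stretch fewer than the reactant, that of the bond to hydrogen that breaks, and that stretch's zero-point energy comes off the barrier; all other modes together take back 2.2 kcal/mol of the 4.7 kcal/mol that the modes above 2,500 cm-1 put between the two zero-point steps.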